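The reaction as drawn is `O=c1o[cH:1][cH:9][cH:6][cH:8]1.CC(=O)N[C:5](C)=[CH2:3]>>CC(=O)N[C@@:5]1(C)[C@@H:8]2C(=O)O[C@@H:1]([CH:9]=[CH:6]2)[CH2:3]1`. The ring `O=c1[cH:8][cH:6][cH:9][cH:1]o1` bears its ring oxygen on C1 and its carbonyl carbon on C8. The alkene `[CH2:3]=[C:5](C)NC(C)=O` carries a methyl group and an acetamido group on C5, and C3 is a methylene end. In the partner `[CH2:3]=[C:5](C)C=O`, a formyl group stands on C5 in place of the acetamido group. Two bonds form, C8-C5 and C1-C3, and the group that varies stands on C5, an atom that gains a bond.

The forecaster reasoned that the carbonyl conjugation would leave the ring somewhat electron-poor and better matched to an electron-rich partner. The forecaster thought that the lone pair on nitrogen would make C3 strongly nucleophilic and that C1 would be the most electrophilic end of the ring. It reasoned that the formyl group would ask the ring to act as a donor, a role the ring would play only reluctantly. The forecaster expected a lower barrier for the acetamido member and guessed a size for the gap.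

The level is ωB97M-V/def2-TZVP//B3LYP-D3(BJ)/def2-SVP in the gas phase, the energies are given in electronic energy and a barrier is counted from the complex of the two partners, unless something else is named. The blind forecast that the acetamido member would have the lower barrier does not hold: the barrier in electronic energy above the complex of the two partners at ωB97M-V/def2-TZVP//B3LYP-D3(BJ)/def2-SVP in the gas phase for the acetamido member, 30.6 kcal/mol, is higher than that for the formyl member, 21.8 kcal/mol. On the size of the gap, the blind forecast of 5.0 kcal/mol for the gap by which the acetamido member would lie below the other, both barriers taken in electronic energy above the complex of the two partners at ωB97M-V/def2-TZVP//B3LYP-D3(BJ)/def2-SVP in the gas phase, came out 13.8 kcal/mol too large. Set member against member, the barrier in electronic energy above the complex of the two partners at ωB97M-V/def2-TZVP//B3LYP-D3(BJ)/def2-SVP in the gas phase of the acetamido member lies 8.8 kcal/mol above that of the formyl member.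

Now to the two transition states. Bond orders are Wiberg bond orders in the IAO basis, at B3LYP-D3(BJ)/def2-SVP. The next bond to ask about is C8-C5, the one that the substituted carbon gains. The two members are about the same in the mean share of their change in bond order that the two forming bonds have made and the share of its change in bond order that C8-C5 has made, all at the transition state. For the other new bond, C1-C3, the share of its change in bond order that C1-C3 has made at the transition state of the formyl member, 53%, is smaller than that at the transition state of the acetamido member, 59%. Within each member, at the transition state of the formyl member, C1-C3 is further along than C8-C5, and at the transition state of the acetamido member, C1-C3 is further along than C8-C5. On how evenly the two bonds change, the synchronicity at the transition state of the formyl member, 0.55, is larger than that at the transition state of the acetamido member, 0.46. As for the position on the path, the transition state is early in both members. At the end of the step, the reaction energy in electronic energy between the minima at the two ends of the path at ωB97M-V/def2-TZVP//B3LYP-D3(BJ)/def2-SVP in the gas phase for the formyl member, -23.9 kcal/mol, is lower than that for the acetamido member, -16.0 kcal/mol.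

For comparison, the acetamido member has a barrier for the acetamido member of 26.2 kcal/mol in electronic energy above the complex of the two partners at B3LYP-D3(BJ)/def2-SVP in the gas phase. The formyl member has a barrier for the formyl member of 18.0 kcal/mol in electronic energy above the complex of the two partners at B3LYP-D3(BJ)/def2-SVP in the gas phase.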